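Which groups sit on the reacting atoms in `COC(=O)[N:4]=[N+:1]=[N-:2].COC[C:3](C)=[CH2:7]>>COC[C@:3]1(C)[N:2]=[N:1][N:4](C(=O)OC)[CH2:7]1`?

As drawn, from left to right, this step is a 1,3-dipolar cycloaddition of an azide to an alkene.

What does the azide `COC(=O)[N:4]=[N+:1]=[N-:2]` bring? It is a chain of three nitrogens. N4 at one end carries a methoxycarbonyl group, joined through its carbonyl carbon. N1 in the middle has a formal positive charge, and N2 at the other end has a formal negative charge and no substituent.

What does the alkene `[CH2:7]=[C:3](C)COC` bring? Its two ends differ. C3 carries a methyl group and a methoxymethyl group, and C7 is a methylene end with two hydrogens.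

Which bonds change? N4-C7 forms between the substituted nitrogen and the methylene end, and N2-C3 forms between the unsubstituted nitrogen and the substituted carbon. N4-N1 drops to a single bond, and C7-C3 drops to a single bond.

What is drawn as the product? The molecule `COC[C@@:3]1(C)[CH2:7][N:4](C(=O)OC)[N:1]=[N:2]1` has a ring of five atoms, running C3, N2, N1, N4, C7. It has no formal charges. C3 bears four different substituents and is drawn with one configuration.

The level is B3LYP-D3(BJ)/def2-SVP throughout, and the kind of energy is electronic; the structures are the gas-phase ones throughout, and a solvent model is laid on them in single-point calculations; as its zero a barrier has the separated molecules.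

From the gas phase to a conductor-like polarizable continuum model of toluene this step's barrier goes from 14.8 kcal/mol to 15.3 kcal/mol: the change of medium shifts the barrier by +0.5 kcal/mol.

Taking the 759 counted steps of the class together, the shift of the barrier has +0.9 kcal/mol as its median and +0.4 kcal/mol to +1.6 kcal/mol as the span of eight in ten; this step, itself counted, lies within that span.

Should a further step of the class come up, the barrier in the gas phase plus 0.9 kcal/mol serves as the estimate of the one in the conductor-like model of toluene; the margin on that is 0.7 kcal/mol, the farthest that the span runs from its median; no error of a continuum model is in that margin, only the spread of the shift; with 0.7 kcal/mol of margin on 0.9 kcal/mol, eight cases of ten share the sign of the shift, while its size runs from +0.4 kcal/mol to +1.6 kcal/mol.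

On the present step 14.8 kcal/mol plus 0.9 kcal/mol comes out at 15.7 kcal/mol; the calculation in the conductor-like model of toluene gives 15.3 kcal/mol, a distance of 0.4 kcal/mol, inside the margin; without the 0.9 kcal/mol of the rule the gap is 0.5 kcal/mol. This step's gas-phase barrier is better taken from ωB97M-V/def2-TZVP, which on the same geometries gives 22.1 kcal/mol.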